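`Cc1ccc([C:4](=[O:2])[SiH3:8])cc1`

The carbonyl carbon C4 of `Cc1ccc([C:4](=[O:2])[SiH3:8])cc1` bears three groups: the oxygen O2 through a double bond, a silyl group through its silicon Si8, and an aromatic ring. That ring is a six-membered benzene ring, with a methyl group on the ring carbon para to the one that holds C4. Si8 carries three hydrogens beside C4, and O2 has C4 as its single neighbour. O2 and Si8 are joined only through C4. The step as drawn is `Cc1ccc([C:4](=[O:2])[SiH3:8])cc1>>Cc1ccc([C:4][O:2][SiH3:8])cc1`. The step drawn here, read from left to right, is a 1,2-shift of silicon from carbon to oxygen in an acylsilane. The reacting atoms are C4, O2 and Si8, and the changes in bonding are confined to these three. On the silicon side, the Si8-C4 bond breaks and the Si8-O2 bond forms. Between the other two atoms, the C4-O2 bond drops to a single bond. Neither side of the reaction as drawn carries a formal charge, and every hydrogen stays on the atom that holds it in the reactant. The methyl group and the aromatic ring stand unchanged on both sides, and the ring stays attached to C4. What is new in `Cc1ccc([C:4][O:2][SiH3:8])cc1` is the silicon-oxygen link: O2 now bears C4 and Si8, Si8 bears O2 and its three hydrogens, and C4 bears O2 and the aromatic ring alone. As drawn, C4 is a carbene carbon with two neighbours. Both barriers are electronic energies in the gas phase, counted from the reactant at its lowest located minimum, on geometries from B3LYP-D3(BJ)/def2-SVP. Between B3LYP/def2-SVP and B3LYP-D3(BJ)/def2-SVP this step's barrier moves by +1.4 kcal/mol: from 33.2 kcal/mol to 34.6 kcal/mol. Of its class 41 steps are computed alike: for them that move has a median of +1.4 kcal/mol, and eight of ten lie between +0.5 kcal/mol and +2.1 kcal/mol: this step lies inside that span. For a next step of this class computed alike: add the class's median to the barrier at B3LYP/def2-SVP and allow for 0.9 kcal/mol: in eight of ten or more of these steps the sum lay that near the barrier at B3LYP-D3(BJ)/def2-SVP. For this step too the sum came within the allowance: 34.6 kcal/mol, 0.0 kcal/mol from its barrier at B3LYP-D3(BJ)/def2-SVP; without the median added the miss is 1.4 kcal/mol; this step is itself among the 41 steps counted.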